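The groups on the reacting atoms can be read from the drawing of the reaction, `C[C:6]([CH3:5])=[C:2](C)[CH-:9][N+:10]#[C:7]c1ccc(F)cc1>>C[C:6](=[CH2:5])/[C:2](C)=[CH:9]\[N:10]=[CH:7]\c1ccc(F)cc1`. The step drawn here, read from left to right, is a [1,6] shift of hydrogen from a methyl group, cis to the dipole on the far carbon of the vinyl group, to the nitrile carbon of a C-vinyl nitrile ylide, giving a 2-azatriene. On the left, C7 is the nitrile carbon: it bears a para-fluorophenyl ring and stands in a triple bond to N10, which carries the formal positive charge. C9, the neighbour of N10, bears one hydrogen and the formal negative charge. C9 is bonded to C2, which carries a methyl group and stands in a double bond to C6. C6 carries two methyl groups, and the carbon of one of them is C5, with H5 among its three hydrogens. The atoms C5, C6, C2, C9, N10 and C7 make a chain of six, with the donor carbon of the hydrogen at one end and the receiving carbon at the other. In this step the H5-C5 bond breaks and the H5-C7 bond forms. C5-C6 rises to a double bond, C2-C9 rises to a double bond, and C6-C2 drops to a single bond. In the product C5 is a terminal methylene carbon, C7 bears the former H5 beside its aryl ring, the carbon-nitrogen triple bond of the reactant is drawn as a double bond, and neither formal charge is left. Both barriers are electronic energies in the gas phase, counted from the reactant at its lowest located minimum, on geometries from B3LYP-D3(BJ)/def2-SVP. At B3LYP-D3(BJ)/def2-SVP this step's barrier is 11.6 kcal/mol, at ωB97M-V/def2-TZVP 14.7 kcal/mol: a move by +3.1 kcal/mol. In its class 166 steps are computed alike, median move +2.8 kcal/mol; eight of ten are found in the span from +2.0 kcal/mol to +3.6 kcal/mol: this step lies inside that span. Add the class's median to a barrier at B3LYP-D3(BJ)/def2-SVP: in eight of ten or more of these steps the sum lay within 0.8 kcal/mol of the barrier at ωB97M-V/def2-TZVP; on a next step of the class allow for as much. The bare distance between this step's two barriers is 3.1 kcal/mol; adding the median gives 14.4 kcal/mol and leaves 0.3 kcal/mol: within the allowance. This step is itself among the 166 steps counted.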